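The diene `CC/[CH:9]=[CH:4]\[CH:2]=[CH2:5]` has an ethyl group on C9, at one end of the unit C5, C2, C4, C9, and C5 at the other end is a bare methylene end. The alkyne `N#C[C:3]#[CH:1]` has a cyano group on C3, and C1 carries a hydrogen.

Each end of the diene can meet either end of the alkyne, so two bonds can form in two ways. On the ortho path, `CC/[CH:9]=[CH:4]\[CH:2]=[CH2:5].N#C[C:3]#[CH:1]>>CC[C@@H:9]1[CH:4]=[CH:2][CH2:5][CH:1]=[C:3]1C#N`, C5-C1 and C9-C3 form, and the ring carbons bearing the ethyl and cyano groups are bonded to each other. On the meta path, `CC/[CH:9]=[CH:4]\[CH:2]=[CH2:5].N#C[C:3]#[CH:1]>>CC[C@H:9]1[CH:4]=[CH:2][CH2:5][C:3](C#N)=[CH:1]1`, C5-C3 and C9-C1 form, and C1 stands between those two ring carbons. Both products are six-membered rings. On both paths C2-C4 rises to a double bond, and C5-C2 and C4-C9 drop to single bonds. C1-C3, triple in the alkyne, is drawn double in both products. How high is the barrier on each path? And in what do the two transition states differ?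

Both paths pass through a transition state in which the reacting atoms form a ring of six atoms. Charges are IAO charges and bond orders are Wiberg bond orders in the IAO basis, at B3LYP-D3(BJ)/def2-SVP. Where on the way from the separate molecules do these saddle points stand? The transition state is early in both paths.

Now the energies. What follows is electronic energy at ωB97M-V/def2-TZVP on geometries from B3LYP-D3(BJ)/def2-SVP in the gas phase, with each barrier counted from the separated molecules, wherever nothing else is named. How high does each path reach? The barrier in electronic energy above the separated molecules at ωB97M-V/def2-TZVP//B3LYP-D3(BJ)/def2-SVP in the gas phase on the meta path, 24.1 kcal/mol, and that on the ortho path, 23.7 kcal/mol, are about the same. Written as a single gap, the barrier in electronic energy above the separated molecules at ωB97M-V/def2-TZVP//B3LYP-D3(BJ)/def2-SVP in the gas phase of the ortho path and that of the meta path lie 0.4 kcal/mol apart, which counts as about the same. On the question of a verdict, the ortho path and the meta path lie too close to name a winner.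

Do the two transition states differ in how they are built? The two paths are about the same in the mean share of their change in bond order that the two forming bonds have made, the charge on C5, the charge on C9 and the synchronicity, all at the transition state. Which new bond has come further on each path? On the ortho path, at the ortho transition state, C5-C1 is further along than C9-C3. On the meta path, where C5 meets C3 and C9 meets C1, at the meta transition state, C5-C3 is less advanced than C9-C1.

Next come the alkyne carbons. C1 bears the hydrogen and C3 the cyano group, and C1 meets C5 on the ortho path and C9 on the meta path. What charge does each carry at the saddle point? The ortho path shows -0.14 e on C1 at the ortho transition state and -0.09 e on C3. The meta path shows -0.14 e on C1 at the meta transition state and -0.09 e on C3.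

What of the two products, `CC[C@@H]1C=CCC=C1C#N` and `CC[C@H]1C=CCC(C#N)=C1`? The reaction energy in electronic energy between the separate, relaxed molecules of the two sides at ωB97M-V/def2-TZVP//B3LYP-D3(BJ)/def2-SVP in the gas phase on the meta path, -68.6 kcal/mol, and that on the ortho path, -69.1 kcal/mol, are about the same. A final look goes to the two barriers. The barrier in electronic energy above the separated molecules at B3LYP-D3(BJ)/def2-SVP in the gas phase on the meta path, 17.5 kcal/mol, and that on the ortho path, 17.2 kcal/mol, are about the same.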